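`FC(F)(F)O[C:7]1=[C:5](C(F)(F)F)[C@H:2]2CC[C@@H:3]1[C:8]2=[O:1]`

A: The bonds to break are C3-C8 and C2-C8, in this step: `FC(F)(F)O[C:7]1=[C:5](C(F)(F)F)[C@H:2]2CC[C@@H:3]1[C:8]2=[O:1]>>[O+:1]#[C-:8].FC(F)(F)O[C:7]1=[CH:3]CC[CH:2]=[C:5]1C(F)(F)F`.

B: So C8 with its oxygen O1 is a one-carbon bridge between C2 and C3, and the bridge leaves as a small molecule. What stays behind?

A: As drawn, from left to right, this step is a cheletropic loss of carbon monoxide from a cyclic ketone to a diene.

B: Walk me through the ring that remains. The trifluoromethyl group stands on C5 and the trifluoromethoxy group on C7.

A: C3-C7 rises to a double bond. C5-C2 rises to a double bond as well. C7-C5 drops to a single bond. In the departing fragment, C8-O1 ends as the triple bond of carbon monoxide.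

B: Then the open matters are plain. How high is the barrier, in which kind of energy, and counted from where?

A: Let us fix the ground: what follows is electronic energy at ωB97M-V/def2-TZVP on geometries from B3LYP-D3(BJ)/def2-SVP in the gas phase, with each barrier counted from the reactant at its lowest located minimum, wherever nothing else is named. For this step the calculation finds a barrier that comes to 35.7 kcal/mol above the reactant at its lowest located minimum, in electronic energy at ωB97M-V/def2-TZVP//B3LYP-D3(BJ)/def2-SVP in the gas phase.

B: That is the bare electronic number. What comes with the vibrations?

A: Zero-point energy is the vibrational energy that a molecule keeps even in its ground vibrational state. With that term, the step shows a barrier that comes to 33.1 kcal/mol above the reactant at its lowest located minimum, in electronic energy with zero-point energy at ωB97M-V/def2-TZVP//B3LYP-D3(BJ)/def2-SVP in the gas phase.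

B: And the next term along?

A: Next comes a barrier that comes to 33.5 kcal/mol above the reactant at its lowest located minimum, in enthalpy at ωB97M-V/def2-TZVP//B3LYP-D3(BJ)/def2-SVP in the gas phase.

B: Now free energy.

A: The step has a barrier that comes to 32.8 kcal/mol above the reactant at its lowest located minimum, in free energy (harmonic, 1 atm) at ωB97M-V/def2-TZVP//B3LYP-D3(BJ)/def2-SVP in the gas phase.

B: How do the low modes enter?

A: Their treatment yields a barrier that comes to 32.9 kcal/mol above the reactant at its lowest located minimum, in free energy (low modes after Grimme, 1 atm) at ωB97M-V/def2-TZVP//B3LYP-D3(BJ)/def2-SVP in the gas phase.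

B: What does the standard state do to each of those two?

A: The harmonic case shows a barrier that comes to 32.8 kcal/mol above the reactant at its lowest located minimum, in free energy (harmonic, 1 M) at ωB97M-V/def2-TZVP//B3LYP-D3(BJ)/def2-SVP in the gas phase. The other case shows a barrier that comes to 32.9 kcal/mol above the reactant at its lowest located minimum, in free energy (low modes after Grimme, 1 M) at ωB97M-V/def2-TZVP//B3LYP-D3(BJ)/def2-SVP in the gas phase.

B: What does the level used for the geometries say on its own?

A: The barrier, counted from the reactant at its lowest located minimum, falls by 2.8 kcal/mol when free energy (low modes after Grimme, 1 atm) takes the place of electronic energy at B3LYP-D3(BJ)/def2-SVP in the gas phase.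

B: From where is all this counted: the reactant at its lowest located minimum, or the minimum at the reactant end of the path?

A: Each barrier so far counts from the first of those. From the second, the step shows a barrier that comes to 35.6 kcal/mol above the minimum at the reactant end of the path, in electronic energy at ωB97M-V/def2-TZVP//B3LYP-D3(BJ)/def2-SVP in the gas phase.

B: Where does the step lead?

A: The step has a 5.8 kcal/mol reaction energy between the minima at the two ends of the path, in electronic energy at B3LYP-D3(BJ)/def2-SVP in the gas phase. The step shows a 3.0 kcal/mol reaction energy between the minima at the two ends of the path, in electronic energy at ωB97M-V/def2-TZVP//B3LYP-D3(BJ)/def2-SVP in the gas phase.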